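Which bonds are lost and which change in `CC[C@@:4]1(c2ncco2)[CH2:2][C:7](=O)[O:1]1>>CC[C:4](c1ncco1)=[O:1].O=[C:7]=[CH2:2]`, and what stands on each side of the step? The step drawn here, read from left to right, is a [2+2] cycloreversion of a beta-lactone to a ketene and a carbonyl compound. C4 carries an ethyl group and an oxazole ring, the latter bonded through the carbon that lies between its nitrogen and its oxygen. C2, bonded to C4, is a methylene carbon. C7, bonded to C2, is a carbonyl carbon with an exocyclic oxygen, and O1 is the ring oxygen, bonded to C7 and C4. The reactant `CC[C@@:4]1(c2ncco2)[CH2:2][C:7](=O)[O:1]1` holds a four-membered ring. C4 is a stereocentre in the reactant; in the ketone, with three neighbours, it is none. The product side has two separate molecules. One is the ketone `CC[C:4](=[O:1])c1ncco1`, with the ethyl group and the oxazole ring on its carbonyl carbon C4 and with O1 as its carbonyl oxygen. The other is ketene, `[CH2:2]=[C:7]=O`, with C2 as its methylene end and C7 as the carbon that bears the oxygen. Two bonds break: C2-C4 and O1-C7. No pair of atoms is newly joined on the product side. C4-O1 rises to a double bond. C2-C7 rises to a double bond.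

The energies are electronic, in the gas phase; by reaction energy is meant the difference between the separate, relaxed molecules of the two sides; the geometries come from B3LYP-D3(BJ)/def2-SVP and stay the same at both levels. From B3LYP-D3(BJ)/def2-SVP to ωB97M-V/def2-TZVP this step's reaction energy goes from 27.3 kcal/mol to 29.0 kcal/mol; that is a shift of +1.7 kcal/mol. Over 167 counted steps of this class, shifts run from 0.0 kcal/mol to +1.8 kcal/mol in eight cases of ten, with a median of +1.3 kcal/mol; among those counted, this step lies inside that span. With a further step of this class in hand, the class's rule gives its reaction energy at ωB97M-V/def2-TZVP as the one at B3LYP-D3(BJ)/def2-SVP plus 1.3 kcal/mol; the margin is 1.3 kcal/mol (how far the span above reaches from its median); the margin tells how well the one level can stand in for the other in this class, not how accurate either is. Worked on this step, 27.3 kcal/mol plus 1.3 kcal/mol makes 28.6 kcal/mol, where ωB97M-V/def2-TZVP gives 29.0 kcal/mol; 0.4 kcal/mol apart, inside the margin.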